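`CO[C:8]1=[C:1](C=O)[C@H:7]2CC[C@@H:4]1[C:2]2=[O:9]>>CO[C:8]1=[CH:4]CC[CH:7]=[C:1]1C=O.[C-:2]#[O+:9]`

`CO[C:8]1=[C:1]([N+](=O)[O-])[C@H:7]2CC[C@@H:4]1[C:2]2=[O:9]>>CO[C:8]1=[CH:4]CC[CH:7]=[C:1]1[N+](=O)[O-].[C-:2]#[O+:9]`

Each of the two reactions drawn here, read from left to right, is a cheletropic loss of carbon monoxide from a cyclic ketone to a diene.

Both the formyl member and the nitro member share one bridged ketone skeleton: a six-membered carbon ring whose two opposite ring carbons are spanned by a single carbonyl carbon. In both, the ring holds one carbon-carbon double bond and, across from it, two methylene groups. The bridgeheads are C4 and C7, the carbonyl carbon is C2 with its oxygen O9, and the ring double bond runs from C1 to C8. C8 bears a methoxy group and is joined to C4; C1 is joined to C7. In both reactions C7-C2 breaks and C4-C2 breaks, and no bond forms between atoms that were apart. C2 leaves with O9 as carbon monoxide. Within the ring, C1-C8 drops to a single bond, while C7-C1 and C8-C4 rise to double bonds; outside it, C2-O9 rises to a triple bond. The one change is the group on C1: a formyl group in the formyl member, a nitro group in the nitro member. It sits on a carbon of the ring double bond, directly next to C7, an atom that loses its bond to C2. The products are carbon monoxide and a six-membered ring diene, with the methoxy group on C8 and the formyl or nitro group on C1.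

The two barriers have one kind of zero: the reactant at its lowest located minimum; gaps of 1.0 kcal/mol or less are left uncalled; the barriers are told in electronic energy, all of them at B3LYP-D3(BJ)/def2-SVP; the energies in both media rest on the geometries optimised in the gas phase.

For the formyl member the barrier in the gas phase is 35.2 kcal/mol, for the nitro member it is 36.6 kcal/mol: the two lie 1.4 kcal/mol apart, and the formyl member has the lower barrier.

In a conductor-like polarizable continuum model of toluene the calculation gives 35.4 kcal/mol for the formyl member and 36.5 kcal/mol for the nitro member; the gap is 1.1 kcal/mol, and the lower barrier is the formyl member's.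

Set against the gas phase, the conductor-like model of toluene moves the formyl member's barrier by +0.2 kcal/mol and the nitro member's by -0.1 kcal/mol; the nitro member's barrier less the formyl member's makes a gap of +1.4 kcal/mol before the change and of +1.1 kcal/mol after, a move of 0.3 kcal/mol.

For the 320 pairs counted in this class, which 264 reactions make up, a gap moves by 0.1 kcal/mol in the median where a barrier moves by 1.1 kcal/mol (sizes alone), and by 0.3 kcal/mol or less in eight pairs of ten; the order that is called in the gas phase, in 131 pairs, stands in the conductor-like model of toluene in 122, is turned round in none and is too close to call in 9; this pair is among those counted.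

For a further pair of this class, the estimate of the gap in the conductor-like model of toluene is the gap in the gas phase, to within 0.3 kcal/mol in eight cases of ten; against a gap's 0.1 kcal/mol, a barrier's own median move is 1.1 kcal/mol: twice as much or more; none of these numbers says how accurate the continuum model is.

Here the gap moves by 0.3 kcal/mol and so lies within the 0.3 kcal/mol that eight of ten keep; the formyl member has the lower barrier in the gas phase and in the conductor-like model of toluene alike: the order holds.

How often such an estimate holds was counted on some computed cases of the class; for further cases it may hold less often.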